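`Cl[c:3]1o[cH:1][cH:9][cH:5]1.CC(=O)/[CH:7]=[CH:8]/Cl`

Bonds to keep straight for this cycloaddition: C3-C8 forms and C1-C7 forms. Those are the only two new bonds, and nothing is cut outright. In the furan ring C3-C5 drops to a single bond and C9-C1 drops to a single bond, while between them C5-C9 rises to a double bond. On the enone side C8-C7 drops to a single bond.

The partners are `Cl[c:3]1o[cH:1][cH:9][cH:5]1` and `CC(=O)/[CH:7]=[CH:8]/Cl`. C3 carries the chlorine of the furan, C1 is the unsubstituted carbon on the other side of the ring oxygen. In the alkene C7 bears the acetyl group and C8 bears a chlorine. The product is `CC(=O)[C@@H:7]1[C@H:1]2O[C@:3](Cl)([CH:5]=[CH:9]2)[C@H:8]1Cl`, an oxygen-bridged bicycle in which the two chlorine-bearing carbons, C3 and C8, end up as neighbours.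

At the saddle point the reacting atoms form a ring of six atoms, C3, C5, C9, C1, C7 and C8; its shape is endo, with the enone s-cis. The saddle point and the minima on both sides were optimised at B3LYP-D3(BJ)/def2-SVP, and every other level here is a single point on those structures.

Questions for myself. How high is the barrier? By how much does the number differ when the level is swapped on these same structures? Does the reaction energy differ too?

Convention to fix before any energy: what follows is electronic energy at B3LYP-D3(BJ)/def2-SVP in the gas phase wherever nothing else is named, with each barrier counted from the separated molecules.

Shifts come ahead of the absolute values. According to the calculation, going from B3LYP-D3(BJ)/def2-SVP to M06-2X/6-31G(d)//B3LYP-D3(BJ)/def2-SVP, in electronic energy in the gas phase, moves the barrier, counted from the separated molecules, by 0.2 kcal/mol, which counts as about the same. For the remaining level, going from B3LYP-D3(BJ)/def2-SVP to ωB97X-D/def2-TZVP//B3LYP-D3(BJ)/def2-SVP, in electronic energy in the gas phase, raises the barrier, counted from the separated molecules, by 7.3 kcal/mol.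

Now the barriers themselves, same order of levels. The geometry's own level has a barrier of 16.7 kcal/mol in electronic energy above the separated molecules at B3LYP-D3(BJ)/def2-SVP in the gas phase. Next comes a barrier of 16.8 kcal/mol in electronic energy above the separated molecules at M06-2X/6-31G(d)//B3LYP-D3(BJ)/def2-SVP in the gas phase. The list closes with a barrier of 24.0 kcal/mol in electronic energy above the separated molecules at ωB97X-D/def2-TZVP//B3LYP-D3(BJ)/def2-SVP in the gas phase.

Reaction energies, kept apart from the barriers. The optimisation level yields a reaction energy in electronic energy between the separate, relaxed molecules of the two sides at B3LYP-D3(BJ)/def2-SVP in the gas phase that comes to -9.8 kcal/mol. The single points then come out as a reaction energy in electronic energy between the separate, relaxed molecules of the two sides at M06-2X/6-31G(d)//B3LYP-D3(BJ)/def2-SVP in the gas phase that comes to -16.1 kcal/mol, and as a reaction energy in electronic energy between the separate, relaxed molecules of the two sides at ωB97X-D/def2-TZVP//B3LYP-D3(BJ)/def2-SVP in the gas phase that comes to -10.0 kcal/mol.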